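What sits on and next to the reacting atoms? The reaction as drawn is `[BH3-:7][NH3+:5].C/[N:1]=[CH:3]/c1ccncc1>>[BH2:7][NH2:5].C[NH:1][CH2:3]c1ccncc1`. The step drawn here, read from left to right, is a transfer of two hydrogens from an amine borane to an imine.

What does the first molecule bring? In `[BH3-:7][NH3+:5]`, boron B7 and nitrogen N5 are joined by a single bond. B7 carries three hydrogens, among them H7, and a formal negative charge. N5 carries three hydrogens, among them H5, and a formal positive charge. Nothing else is attached to either atom.

What does the second molecule bring? In `C/[N:1]=[CH:3]/c1ccncc1`, N1 and C3 are joined by a double bond, and neither atom has a formal charge. N1 carries a methyl group. C3 carries one hydrogen and a pyridine ring. That ring has six atoms, and its nitrogen stands across the ring from the carbon of attachment.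

Which bonds change? Two bonds form, H5-N1 and H7-C3, and two bonds break, H5-N5 and B7-H7. H5 passes from N5 to N1, and H7 passes from B7 to C3. The hydrogen on nitrogen thus ends on nitrogen, and the hydrogen on boron ends on carbon. C3-N1 drops to a single bond. The methyl group and the pyridine ring take part in none of these bond changes.

What is new in the products? In `C[NH:1][CH2:3]c1ccncc1`, N1 now bears the former H5 beside the methyl group and C3, and C3 now bears two hydrogens beside the ring. In `[BH2:7][NH2:5]`, B7 and N5 each bear two hydrogens, and the drawing shows neither formal charge.

The geometries come from B3LYP-D3(BJ)/def2-SVP; the barriers, electronic energies in the gas phase, count from the separated molecules. +4.2 kcal/mol: by so much this step's barrier moves from B3LYP-D3(BJ)/def2-SVP, 6.8 kcal/mol, to B3LYP-D3(BJ)/def2-TZVP, 11.0 kcal/mol. Eight of ten of the 52 steps of its class computed alike show a move between +4.1 kcal/mol and +5.5 kcal/mol, with a median of +4.4 kcal/mol: this step lies inside that span. For a next step of this class computed alike: add the class's median to the barrier at B3LYP-D3(BJ)/def2-SVP and allow for 1.1 kcal/mol: in eight of ten or more of these steps the sum lay that near the barrier at B3LYP-D3(BJ)/def2-TZVP. This step's own sum, 11.2 kcal/mol, misses its barrier at B3LYP-D3(BJ)/def2-TZVP by 0.2 kcal/mol: within the allowance; with nothing added the two barriers lie 4.2 kcal/mol apart; this step is itself among the 52 steps counted.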